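`[CH:7]#[CH:3].C=C[NH:6][CH3:1]`

Start with the ring, and take nothing on trust. Six atoms carry the whole event: C1, H1, C7, C3, H6 and N6, and at the transition state they stand in a ring of six. The partners are the alkyne `[CH:7]#[CH:3]` and the amine `C=C[NH:6][CH3:1]`; the products are `[CH2:3]=[CH2:7]` and `C=C[N:6]=[CH2:1]`.

What can be read from the drawings alone? The amine gives up two hydrogen atoms, one from its methyl carbon and one from its nitrogen. C1-H1 breaks and N6-H6 breaks. The alkyne takes both up: C7-H1 forms and C3-H6 forms. Between the two donor atoms, C1-N6 rises to a double bond. Between the two receiving atoms, C3-C7 drops to a double bond. The vinyl group on N6 is drawn the same on both sides of the arrow.

The drawings are silent on the rest. Do the two hydrogen atoms leave the amine in one stage or in two? Where along the path does the transition state stand? How high is the climb, and does a second method give the same height? Each question needs a number or a computed fact, and each is taken in turn.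

Two conventions are needed. For every statement on how far a bond has come, by bond order is meant the Wiberg bond order in the IAO basis. For the energies, what follows is electronic energy at B3LYP-D3(BJ)/def2-SVP in the gas phase wherever nothing else is named, with each barrier counted from the complex of the two partners.

Now walk the path from the reactant end. The thing to look at is the pair of hydrogen atoms, each between the atom it is leaving and the carbon it is going to. Four distances and four bond orders tell where they stand. In the calculation, 27% into the stretch of the path in which the bonds change, the electronic energy at B3LYP-D3(BJ)/def2-SVP in the gas phase stands at 29.5 kcal/mol above the complex of the two partners; C7-H1 is 1.63 Å long (bond order 0.15), C3-H6 is 1.70 Å long (0.12), C1-H1 is 1.14 Å long (0.80), N6-H6 is 1.05 Å long (0.78).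

A single point cannot say how the path is built. On its shape, the path runs in one stage. What of the two bonds that the amine gives up? Here the computed path is definite: along the path C1-H1 and N6-H6 change together.

Where is the top? By the computed path, the transition state lies at 46% of the stretch of the path in which the bonds change, and judged by how far the bond changes have come, the transition state is central. At that place each hydrogen can be asked how its old bond compares with its new one. For H1, at the transition state, C1-H1 and C7-H1 are about equally far along. For H6, N6-H6 and C3-H6 are about equally far along at the transition state.

How high is the top? The geometry's own method yields a 38.6 kcal/mol barrier in electronic energy above the complex of the two partners at B3LYP-D3(BJ)/def2-SVP in the gas phase. A sceptic asks for a second opinion on the same geometry. That second opinion is a 47.2 kcal/mol barrier in electronic energy above the complex of the two partners at ωB97M-V/def2-TZVP//B3LYP-D3(BJ)/def2-SVP in the gas phase.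

What remains is the product end. Look again at the same four distances, now asking where H1 and H6 have arrived and what the energy is with both on the former alkyne. Close to the end of the stretch, 98% into the stretch of the path in which the bonds change, the electronic energy at B3LYP-D3(BJ)/def2-SVP in the gas phase stands at 1.6 kcal/mol below the complex of the two partners; C7-H1 is 1.09 Å long (bond order 0.91), C3-H6 is 1.09 Å long (0.88), C1-H1 is 1.87 Å long (0.05), N6-H6 is 1.79 Å long (0.06).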